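Which atoms of these two molecules join, and what do those atoms carry? Read the groups off the drawing: `[CH:9]#[N+:3][O-:5].C/[CH:4]=[N:8]/C>>C[C@@H:4]1[O:5][N:3]=[CH:9][N:8]1C`. As drawn, from left to right, this step is a 1,3-dipolar cycloaddition of a nitrile oxide to an imine. On the left, `[CH:9]#[N+:3][O-:5]` is the nitrile oxide. Its C9 carries one hydrogen and is triply bonded to N3, and N3, formally positive, holds O5, formally negative. The imine `C/[CH:4]=[N:8]/C` has a double bond between C4 and N8. C4 carries a methyl group and one hydrogen, and N8 carries a methyl group. On the right stands a single molecule, `C[C@@H:4]1[O:5][N:3]=[CH:9][N:8]1C`, with a ring of five atoms running C4, O5, N3, C9, N8. The new bonds are C9-N8 and O5-C4. C9-N3 drops to a double bond, and N8-C4 drops to a single bond. N3 and O5 bear no formal charge on this side. C4 is a stereocentre here, with its methyl group, its hydrogen, O5 and N8 around it, and the drawing gives it one configuration. By reaction energy is meant the difference between the separate, relaxed molecules of the two sides; all energies are electronic energies in the gas phase; the geometries come from B3LYP-D3(BJ)/def2-SVP and stay the same at both levels. This step's reaction energy reads -40.4 kcal/mol at B3LYP-D3(BJ)/def2-SVP and -36.2 kcal/mol at B3LYP-D3(BJ)/def2-TZVP; the shift is +4.2 kcal/mol. Within the class, over 74 counted steps, the shift has its median at +5.4 kcal/mol; +4.2 kcal/mol to +6.8 kcal/mol holds eight of ten; this step, one of those counted, lies at the lower end of that span. For a further step of this class, its reaction energy at B3LYP-D3(BJ)/def2-SVP plus 5.4 kcal/mol stands for the one at B3LYP-D3(BJ)/def2-TZVP, usually to within 1.4 kcal/mol (how far that span reaches from its median); such a margin covers the move from one level to the other and says nothing of the error left at the second. Applied to this step, the rule turns -40.4 kcal/mol into -35.0 kcal/mol (plus 5.4 kcal/mol); the value computed at B3LYP-D3(BJ)/def2-TZVP is -36.2 kcal/mol; the difference, 1.2 kcal/mol, is inside the margin.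

How often such an estimate holds was counted on some computed cases of the class; for further cases it may hold less often.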